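The step is drawn as `[Pd+:6](<-[OH:3][B-:2](O)(O)[c:5]1ccc(F)cc1)(<-[P:1](C)(C)C)[c:4]1c2c(cccc2)c(Nc2cc(CN3CCCC3)c(cc2)O)nn1>>[Pd:6]([c:4]1nnc(c2ccccc21)Nc1cc(CN2CCCC2)c(cc1)O)([c:5]1ccc(cc1)F)(<-[OH:3][B:2](O)O)<-[P:1](C)(C)C`. The structures and energies rest on OrbMol v2, which is a neural network potential. Begin at the pyrrolidine ring, whose nitrogen carries a methylene group leading to a benzene ring. That ring bears a hydroxyl group beside the methylene carbon, and a secondary amine nitrogen joins it to a phthalazine, whose carbon C4 sits on Pd6. Pd6 carries trimethylphosphine through P1. O3 occupies a further site on Pd6 and belongs to the boronate, where B2 holds hydroxyl groups and, through C5, a phenyl ring with fluorine across the ring from C5. What happens here is the transmetalation of an aryl boronate to palladium. The group that moves is this fluorophenyl ring. Pd6-C5 forms and C5-B2 breaks. The drawing puts a positive charge on Pd6 and a negative charge on B2; the end structure shows both neutral, with O3 still attached to Pd6.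

The drawing leaves several questions open. How far has C5 travelled towards Pd6 before the step begins? Which atoms face each other on Pd6 at the saddle point? How far has the bond to boron stretched there, and what does the passage cost? This is a single step of the cycle, from a complex treated as already formed. At the start C5 is bound to B2 and already reaches the fourth site on Pd6. At the saddle point the four atoms on Pd6 pair off, C5 across from P1 and O3 across from C4. At the transition state the angle C4-Pd6-C5 comes to 92°; it is 106° at the start and 86° at the end. Pd6-C5 is 2.16 Å at the saddle point, against 2.34 Å at the start and 2.05 Å at the end. C5-B2 is 1.66 Å at the start and 2.02 Å in the transition state. Pd6-O3 runs from 2.12 Å at the start to 2.16 Å at the saddle. B2-O3 moves from 1.55 Å at the start to 1.47 Å at the transition state and to 1.40 Å at the end. The angle P1-Pd6-C5 moves from 176° at the transition state to 173° at the end. Counting starts at the starting minimum, in gas-phase electronic energy. The path crosses a saddle point 12.5 kcal/mol above the start. One starting conformer stands behind the barrier. The end minus the start comes to 0.6 kcal/mol, and the two count as level. The potential was built to copy ωB97M-V with def2-TZVPD.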